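In the reaction `Fc1cccc(/[CH:1]=[CH:2]/[CH2:5][SiH3:3])c1>>Fc1cccc([C@H:1]([CH:2]=[CH2:5])[SiH3:3])c1`, the silyl group stands on the methylene carbon C5, C5 is bonded to the alkene carbon C2, and C2 is double-bonded to C1, which carries the fluorine-bearing aryl ring. On the right-hand side silicon sits on C1, and C1 now bears four different groups: hydrogen, the aryl ring, the silyl group and a vinyl group that ends in C5. The step drawn here, read from left to right, is a 1,3-silyl shift of an allylsilane. Si3-C1 forms, Si3-C5 breaks, C5-C2 rises to a double bond and C2-C1 drops to a single bond. How high is the saddle point between these two structures, and what does that height depend on? Does it move when the kind of energy changes? Does it move when the same geometries are treated at other levels of theory?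

A convention comes first: barriers are counted from the reactant at its lowest located minimum; unless something else is named they are given in electronic energy, in the gas phase, at ωB97M-V/def2-TZVP//B3LYP-D3(BJ)/def2-SVP. On that footing the calculation gives a barrier in electronic energy above the reactant at its lowest located minimum at ωB97M-V/def2-TZVP//B3LYP-D3(BJ)/def2-SVP in the gas phase that comes to 47.0 kcal/mol. The zero-point term enters with a barrier in electronic energy with zero-point energy above the reactant at its lowest located minimum at ωB97M-V/def2-TZVP//B3LYP-D3(BJ)/def2-SVP in the gas phase that comes to 45.9 kcal/mol. The enthalpy of activation is the enthalpy of the saddle point minus that of the reactant. For this quantity the computed value is a barrier in enthalpy above the reactant at its lowest located minimum at ωB97M-V/def2-TZVP//B3LYP-D3(BJ)/def2-SVP in the gas phase that comes to 45.5 kcal/mol. Free energy then enters as a barrier in free energy (harmonic, 1 atm) above the reactant at its lowest located minimum at ωB97M-V/def2-TZVP//B3LYP-D3(BJ)/def2-SVP in the gas phase that comes to 47.2 kcal/mol. The treatment of the low modes is the next choice, and it yields a barrier in free energy (low modes after Grimme, 1 atm) above the reactant at its lowest located minimum at ωB97M-V/def2-TZVP//B3LYP-D3(BJ)/def2-SVP in the gas phase that comes to 46.8 kcal/mol. A switch of standard state gives a barrier in free energy (harmonic, 1 M) above the reactant at its lowest located minimum at ωB97M-V/def2-TZVP//B3LYP-D3(BJ)/def2-SVP in the gas phase that comes to 47.2 kcal/mol and a barrier in free energy (low modes after Grimme, 1 M) above the reactant at its lowest located minimum at ωB97M-V/def2-TZVP//B3LYP-D3(BJ)/def2-SVP in the gas phase that comes to 46.8 kcal/mol.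

Now the level of theory. Keeping the structures of the saddle point and of the minima on both sides as B3LYP-D3(BJ)/def2-SVP gave them, the barrier in electronic energy above the reactant at its lowest located minimum in the gas phase is 47.9 kcal/mol at B3LYP-D3(BJ)/def2-SVP, 46.5 kcal/mol at B3LYP-D3(BJ)/def2-TZVP, 47.1 kcal/mol at M06-2X/6-31G(d), 47.7 kcal/mol at ωB97X-D/def2-TZVP and 47.0 kcal/mol at ωB97M-V/def2-TZVP. The first comparison with the geometry's own level stays with one functional: in electronic energy in the gas phase, the change from B3LYP-D3(BJ)/def2-SVP to B3LYP-D3(BJ)/def2-TZVP//B3LYP-D3(BJ)/def2-SVP lowers the barrier, counted from the reactant at its lowest located minimum, by 1.4 kcal/mol. A second comparison of this kind concerns another functional and basis set: in electronic energy in the gas phase, the change from B3LYP-D3(BJ)/def2-SVP to M06-2X/6-31G(d)//B3LYP-D3(BJ)/def2-SVP moves the barrier, counted from the reactant at its lowest located minimum, by 0.8 kcal/mol, which counts as about the same. The third comparison brings in a further functional: in electronic energy in the gas phase, the change from B3LYP-D3(BJ)/def2-SVP to ωB97X-D/def2-TZVP//B3LYP-D3(BJ)/def2-SVP moves the barrier, counted from the reactant at its lowest located minimum, by 0.2 kcal/mol, which counts as about the same.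

The path ends with a reaction energy in electronic energy between the minima at the two ends of the path at ωB97M-V/def2-TZVP//B3LYP-D3(BJ)/def2-SVP in the gas phase that comes to 4.5 kcal/mol. The same path shows a reaction energy in electronic energy between the minima at the two ends of the path at B3LYP-D3(BJ)/def2-SVP in the gas phase that comes to 6.4 kcal/mol.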